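Here is the step on the board, with every reacting atom labelled: `Fc1cccc(/[N:6]=[CH:9]/[CH:3]=[CH:7]\[CH3:4])c1>>Fc1cccc([NH:6]/[CH:9]=[CH:3]\[CH:7]=[CH2:4])c1`. The forecaster pictured one hydrogen travelling from end to end of a conjugated chain, with the double bonds moving one place along.

Let us read the drawing together before going on. C4 is the methyl carbon and H4 is one of its hydrogens. C4 is joined to C7, C7 is double-bonded to C3, C3 is joined to C9, and C9 is double-bonded to N6, which bears the fluorophenyl ring. On the right of the arrow, the former H4 stands on N6. H4-C4 breaks and H4-N6 forms. In the drawing, C4-C7 and C3-C9 rise to double bonds, while C7-C3 and C9-N6 drop to single bonds.

The step drawn here, read from left to right, is a [1,5] sigmatropic shift of hydrogen from a methyl group, cis to the imine carbon and facing the lone pair of nitrogen, to the nitrogen of a 1-azadiene, giving a dienamine.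

Now we follow the forecaster's reasoning from these structures. The forecaster mistook C4, which is allylic, for an unactivated methyl carbon, noting that it has no neighbouring heteroatom to weaken its bond to H4. The forecaster expected the barrier to resemble that of hydrocarbon dienes undergoing the same kind of shift. The forecaster thought that electronegative nitrogen with its lone pair might lower the barrier slightly against an all-carbon case. The forecaster reasoned that going from imine to dienamine would cost energy because the carbon-nitrogen double bond was worth more than the extra carbon-carbon double bond gained. The forecaster argued that a step of that kind would push the transition state toward the product side. The forecaster also weighed the intrinsically symmetric cyclic geometry against that bias. The forecaster concluded that the transition state would be central. H4 should lie roughly midway between C4 and N6, with both partial bonds stretched. The forecaster assumed that H4-N6 would be the shorter of the two distances. From all this the forecaster inferred one figure for the barrier and one distance for each of the two bonds to H4.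

Now we turn to the calculation, beginning with the geometry. The saddle point that it locates has a single imaginary frequency of 1837i cm-1.

We take the carbon end of the shift. Here we have H4-C4 at 1.10 Å at the reactant end of the path and H4-C4 at 1.39 Å at the transition state. The forecast of 1.40 Å for H4-C4 turned out 0.01 Å too long, which counts as a hit.

Now we cross to the nitrogen end. There we have H4-N6 at 1.02 Å at the product end of the path and H4-N6 at 1.34 Å at the transition state. The forecast of 1.30 Å for H4-N6 turned out 0.04 Å too short, which counts as a hit.

How high is the climb to that geometry? What follows is electronic energy at ωB97M-V/def2-TZVP on geometries from B3LYP-D3(BJ)/def2-SVP in the gas phase, with each barrier counted from the minimum at the reactant end of the path, wherever nothing else is named. Across the whole step we have a 1.5 kcal/mol reaction energy at ωB97M-V/def2-TZVP//B3LYP-D3(BJ)/def2-SVP in the gas phase, in electronic energy, between the minima at the two ends of the path. For the climb itself the calculation gives a 29.0 kcal/mol barrier at ωB97M-V/def2-TZVP//B3LYP-D3(BJ)/def2-SVP in the gas phase, in electronic energy, above the minimum at the reactant end of the path. The blind forecast of 37.0 kcal/mol for the barrier in electronic energy above the minimum at the reactant end of the path at ωB97M-V/def2-TZVP//B3LYP-D3(BJ)/def2-SVP in the gas phase turned out 8.0 kcal/mol too high.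

What does the motion over the saddle point look like? Of the stretching of the two forming and breaking bonds in the imaginary mode, H4-C4 makes up 47%, and of the stretching of the two forming and breaking bonds in the imaginary mode, H4-N6 makes up 53%.

We want the electrons next, and for that we need our definitions. The charges are IAO charges and the bond orders are of Wiberg's kind, in the IAO basis, at B3LYP-D3(BJ)/def2-SVP. For the travelling hydrogen we read a charge of 0.16 e on H4 at the reactant end of the path and a charge of 0.21 e on H4 at the transition state. At the atom it leaves we read a charge of -0.39 e on C4 at the reactant end of the path and a charge of -0.45 e on C4 at the transition state. At the atom it reaches we read a charge of -0.27 e on N6 at the reactant end of the path and a charge of -0.24 e on N6 at the transition state.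

Let us walk along the chain of heavy atoms. The two bonds drawn double on the right stand at a C4-C7 bond order of 1.36 and a C3-C9 bond order of 1.36. The two drawn double on the left stand at a C7-C3 bond order of 1.47 and a C9-N6 bond order of 1.49. Along the path the bonds change in one stage.

Last on the board, how far have the bonds to H4 come? The saddle point has an H4-C4 bond order of 0.45 at the transition state and an H4-N6 bond order of 0.43. H4-C4 has covered 52% of the way to its product bond order, and H4-N6 has covered 48% of the way to its product bond order. The two forming and breaking bonds have made 50% of their change in bond order on average, and the structure has a synchronicity of 0.96 at the transition state. H4-C4 and H4-N6 are about equally far along at the transition state. The blind forecast that the transition state would be central holds: the saddle point is central.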